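`F[C:1]([CH:7]=[CH2:5])=[CH2:4].c1ccc([C:3](c2ccccc2)=[S:2])cc1>>F[C:1]1=[CH:7][CH2:5][C:3](c2ccccc2)(c2ccccc2)[S:2][CH2:4]1`

`Cl[C:1]([CH:7]=[CH2:5])=[CH2:4].c1ccc([C:3](c2ccccc2)=[S:2])cc1>>Cl[C:1]1=[CH:7][CH2:5][C:3](c2ccccc2)(c2ccccc2)[S:2][CH2:4]1`

Taken from left to right as drawn, each of the two reactions is a hetero-Diels-Alder reaction of a diene with a thiocarbonyl compound.

The same thiocarbonyl compound stands on the left-hand side of the fluoro member and of the chloro member: C3 carries two phenyl rings and a double bond to S2. Beside it, each left-hand side holds a diene whose four-carbon chain runs C4, C1, C7, C5, with C1-C4 and C5-C7 drawn as double bonds and C7-C1 as a single bond. Each right-hand side holds one molecule, a six-membered ring containing one sulfur atom. Its ring atoms in sequence are C1, C7, C5, C3, S2 and C4. Two bonds are present on the right-hand side and absent on the left-hand side: C5-C3 forms and C4-S2 forms. C1-C4 drops to a single bond, C5-C7 drops to a single bond and C3-S2 drops to a single bond, so the double bonds of these three atom pairs are gone, while C7-C1 rises to a double bond. The one group that is changed is the halogen atom on C1: a fluorine atom in the fluoro member, a chlorine atom in the chloro member. On the left-hand side this group stands directly on C1, an atom whose bonds to C4 and C7 both change. On the right-hand side it stands on C1 as well, a ring carbon double-bonded to C7 and next to C4, the carbon that carries the new bond to S2.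

The reaction energies compared are electronic ones, from the single level B3LYP-D3(BJ)/def2-SVP; a reaction energy is, for both members, the difference between the separate, relaxed molecules of the two sides, left-hand side subtracted from right-hand side; which member has the lower, that is the more negative, reaction energy is said only for differences above 1.0 kcal/mol; the same structures, those optimised in the gas phase, are used in both media. The reaction energies in the gas phase are -31.1 kcal/mol (the fluoro member) and -32.7 kcal/mol (the chloro member); the chloro member's reaction energy is the lower of the two, by 1.6 kcal/mol. For the reaction energy in a conductor-like polarizable continuum model of toluene the calculation returns -30.2 kcal/mol for the fluoro member and -31.9 kcal/mol for the chloro member: a difference of 1.7 kcal/mol, and the chloro member lies lower. On paper, the chloro member's reaction forwards and the fluoro member's backwards add up to an exchange, whose energy is the chloro member's reaction energy less the fluoro member's. From the gas phase to the conductor-like model of toluene, +0.9 kcal/mol is the shift of the fluoro member's reaction energy and +0.8 kcal/mol that of the chloro member's; the difference was -1.6 kcal/mol and becomes -1.7 kcal/mol: a change of 0.1 kcal/mol. For 32 counted pairs from 54 reactions of the class, by size, reaction energies shift by 0.8 kcal/mol in the median and differences change by 0.1 kcal/mol; eight in ten differences change by no more than 0.3 kcal/mol; of 26 pairs with a lower member in the gas phase, that member is still the lower in the conductor-like model of toluene in 26, the other one in none, and the call is too close in none; this pair was itself counted for the class. If a pair is a new one of this class, take the difference in the conductor-like model of toluene to be its value in the gas phase: within 0.3 kcal/mol of that value eight times out of ten; the lower member stays the lower in 26 of 26 pairs that can be ranked; for a single reaction energy the median shift is 0.8 kcal/mol: at least twice a difference's 0.1 kcal/mol; the 0.3 kcal/mol reflects how the differences scatter, not how accurate the continuum model is. The rule, applied to this pair, misses by 0.1 kcal/mol, within the 0.3 kcal/mol allowed; in the gas phase as in the conductor-like model of toluene, the lower reaction energy belongs to the chloro member.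

How often such an estimate holds was counted on some computed cases of the class; for further cases it may hold less often.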